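`c1ccc([N-:5][N+:4]#[CH:9])cc1.C[C:1](CC(F)(F)F)=[O:8]`

What is the barrier of this step, and what happens to that number when only the level of theory changes?

The ring in which the bonds change has five atoms, C1, N5, N4, C9 and O8, and the reaction as drawn is `c1ccc([N-:5][N+:4]#[CH:9])cc1.C[C:1](CC(F)(F)F)=[O:8]>>C[C@@:1]1(CC(F)(F)F)[N:5](c2ccccc2)[N:4]=[CH:9][O:8]1`. On the left, `[CH:9]#[N+:4][N-:5]c1ccccc1` has a phenyl group on N5, which bears the negative formal charge. N5 is bonded to N4, which bears the positive formal charge, and N4 is joined by a triple bond to C9, a carbon with one hydrogen. The other molecule, `C[C:1](=[O:8])CC(F)(F)F`, is a ketone: its carbonyl carbon C1 bears a methyl group and a methylene carrying a trifluoromethyl group, and O8 is its oxygen. Two bonds form, C9-O8 and N5-C1. O8-C1 drops to a single bond, and C9-N4 is drawn as a double bond on the product side. In the product, `C[C@:1]1(CC(F)(F)F)[O:8][CH:9]=[N:4][N:5]1c1ccccc1`, C1 is bonded to both O8 and N5, and N5 still carries the phenyl group.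

The step drawn here, read from left to right, is a 1,3-dipolar cycloaddition of a nitrile imine to a carbonyl group.

Two questions arise from these structures. How high does the saddle point stand above the two separated molecules? How far does that figure move when the geometries stay and the level alone is exchanged?

Unless something else is named, an energy here is an electronic energy at ωB97M-V/def2-TZVP on geometries from B3LYP-D3(BJ)/def2-SVP in the gas phase and a barrier is counted from the separated molecules. The saddle point of this step has a barrier that comes to 5.4 kcal/mol above the separated molecules, in electronic energy at ωB97M-V/def2-TZVP//B3LYP-D3(BJ)/def2-SVP in the gas phase.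

Now the geometries stay as they are, and five levels are applied to them. On the geometries optimised at B3LYP-D3(BJ)/def2-SVP, the saddle point's and those of the minima on both sides, the barrier in electronic energy above the separated molecules in the gas phase comes to 2.6 kcal/mol at B3LYP-D3(BJ)/def2-SVP, 2.0 kcal/mol at B3LYP-D3(BJ)/6-31G(d), 5.3 kcal/mol at M06-2X/6-311+G(d,p), 8.9 kcal/mol at ωB97X-D/def2-TZVP and 5.4 kcal/mol at ωB97M-V/def2-TZVP.

Each of the other levels can then be set against the level on which the geometries were optimised, one comparison at a time. The basis set changes in the opening comparison. With B3LYP-D3(BJ)/def2-SVP as the reference, B3LYP-D3(BJ)/6-31G(d)//B3LYP-D3(BJ)/def2-SVP moves the barrier, counted from the separated molecules, by no more than 0.6 kcal/mol, in electronic energy in the gas phase: the two values count as about the same. The next comparison brings in another functional. With B3LYP-D3(BJ)/def2-SVP as the reference, M06-2X/6-311+G(d,p)//B3LYP-D3(BJ)/def2-SVP gives a barrier, counted from the separated molecules, that is 2.7 kcal/mol higher, in electronic energy in the gas phase. The last comparison brings in a third functional. With B3LYP-D3(BJ)/def2-SVP as the reference, ωB97X-D/def2-TZVP//B3LYP-D3(BJ)/def2-SVP gives a barrier, counted from the separated molecules, that is 6.3 kcal/mol higher, in electronic energy in the gas phase.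

The remaining question is where the step leads. The step has a reaction energy that comes to -39.7 kcal/mol between the minima at the two ends of the path, in electronic energy at B3LYP-D3(BJ)/def2-SVP in the gas phase. The calculation finds a reaction energy that comes to -46.1 kcal/mol between the minima at the two ends of the path, in electronic energy at ωB97M-V/def2-TZVP//B3LYP-D3(BJ)/def2-SVP in the gas phase.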